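What could the forecaster see? Only the drawn structures, the list of bonds that change, and the question. It saw no energy and no length. I start from the same place.

The reactant is `C=[C:6]=[N:2][C:3](=O)[N:7](C)C`. I read it atom by atom. C6 is the middle carbon of the cumulated unit, double-bonded to a methylene end on one side and to N2 on the other. N2 carries C3. C3 is a carbonyl carbon, and it carries N7, the nitrogen with two methyl groups. The product is `C=[C:6]([N:2]=[C:3]=O)[N:7](C)C`. There N7 sits on C6, and C3 has become the carbon of an isocyanate group.

So the bookkeeping is short. N7-C6 forms. N7-C3 breaks. The drawn C6-N2 double bond drops to a single bond. The drawn N2-C3 single bond rises to a double bond. The reacting atoms N7, C3, N2 and C6 close a ring of four atoms at the transition state. The dimethylamino group walks from one carbon to the other, with N2 between them.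

Now the forecast. The forecaster reasoned that C6 is electrophilic and that the lone pair on N7 could reach it across the small ring. It thought the shift would be pseudopericyclic, with lone pair and in-plane orbitals exchanging roles. The forecaster concluded that such a migration should cost less than a true four-centre shift. On the lengths, it expected both partial bonds to be stretched but still bonding. The forecaster argued that the amide bond would resist cleavage until the new bond had developed, so the breaking bond should be the shorter of the two. The forecaster judged the step to be moderately downhill, and it pictured the two bonds as about equally developed, so it expected a transition state near the middle of the path.

I take the geometry of the saddle point before anything else. The new bond comes up for inspection, and the calculation gives N7-C6 at 2.04 Å at the transition state; for scale, it gives N7-C6 at 1.40 Å at the product end of the path. On this distance: the blind forecast of 1.95 Å for N7-C6 at the transition state was 0.09 Å too short, which counts as a hit.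

Then the old bond. The calculation gives N7-C3 at 1.37 Å at the reactant end of the path and N7-C3 at 1.51 Å at the transition state. On this distance: the forecast of 1.85 Å for N7-C3 was 0.34 Å too long.

Lengths are one measure. Bond orders are another, and I need a convention for them: the charges are IAO charges and the bond orders are of Wiberg's kind, in the IAO basis, at B3LYP-D3(BJ)/def2-SVP. The calculation gives an N7-C6 bond order of 0.37 at the transition state and an N7-C3 bond order of 0.85. The two bonds of the pivot also belong to the ring, and the calculation gives a C6-N2 bond order of 1.57 and an N2-C3 bond order of 1.18.

How far along is that? By the calculation, N7-C6 stands at 32% of its change in bond order, and N7-C3 stands at 30% of its change in bond order. As for the two against each other, N7-C6 and N7-C3 are about equally far along at the transition state. The calculation also gives a synchronicity of 0.96 at the transition state, and along the path the bonds change in one stage. As an average, on average the two forming and breaking bonds stand at 31% of their change in bond order at the transition state. On the place of the saddle point: the blind forecast that the transition state would be central does not hold: the transition state is early.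

Now energy. I fix the convention: energies are given in electronic energy at M06-2X/def2-TZVP//B3LYP-D3(BJ)/def2-SVP in the gas phase, unless something else is named, and a barrier is counted from the minimum at the reactant end of the path. The ends of the path come into view, and the calculation gives a -7.7 kcal/mol reaction energy in electronic energy between the minima at the two ends of the path at M06-2X/def2-TZVP//B3LYP-D3(BJ)/def2-SVP in the gas phase.

How high is the climb? I check two other functionals on the same geometries. The calculation gives a 35.3 kcal/mol barrier in electronic energy above the minimum at the reactant end of the path at B3LYP-D3(BJ)/def2-SVP in the gas phase. It gives a 34.6 kcal/mol barrier in electronic energy above the minimum at the reactant end of the path at ωB97M-V/def2-TZVP//B3LYP-D3(BJ)/def2-SVP in the gas phase. The value to be judged is a 36.5 kcal/mol barrier in electronic energy above the minimum at the reactant end of the path at M06-2X/def2-TZVP//B3LYP-D3(BJ)/def2-SVP in the gas phase. On the barrier: the blind forecast of 28.0 kcal/mol for the barrier in electronic energy above the minimum at the reactant end of the path at M06-2X/def2-TZVP//B3LYP-D3(BJ)/def2-SVP in the gas phase was 8.5 kcal/mol too low.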